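We stand at the reactant end of the path, with the molecule on the board exactly as drawn and the reaction beside it: `C=C(C[CH:7](C)[CH:1]=O)[NH2:4]>>C=C(C[CH2:7]C)[NH:4][CH:1]=O`. Let us read the left side atom by atom. A terminal methylene is double-bonded to a carbon that carries the amino nitrogen N4, and H4 is one of the two hydrogens on N4. That same carbon is joined through a methylene group to C7. C7 bears a methyl group, a hydrogen and the formyl carbon C1 with its oxygen.

Now the right side. C1, with its oxygen and its hydrogen, is bonded to N4, and N4 keeps one hydrogen. C7 carries the former H4 in place of C1, and the carbon-carbon double bond is untouched. Two bonds form, C7-H4 and N4-C1. Two bonds break, N4-H4 and C7-C1. The formyl group and H4 trade places between C7 and N4. The reacting atoms C7, C1, N4 and H4 make up a ring of four atoms in the transition state.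

We need two conventions on the board: energies are given in electronic energy at B3LYP-D3(BJ)/def2-SVP in the gas phase, unless something else is named, and a barrier is counted from the minimum at the reactant end of the path. For the bonds, charges are IAO charges and bond orders are Wiberg bond orders in the IAO basis.

The drawing tells us which bonds change, and it leaves open where on the way the saddle point stands and in what order the bonds move. Where does the transition state lie? The transition state lies at 67% of the stretch of the path in which the bonds change.

Now we walk the path from the reactant end and look at C1, bonded to C7 on the left of the arrow and to N4 on the right. In the calculation, 25% into the stretch of the path in which the bonds change, the electronic energy at B3LYP-D3(BJ)/def2-SVP in the gas phase stands at 34.4 kcal/mol above the minimum at the reactant end of the path; C7-H4 is 2.61 Å long (bond order 0.00), N4-C1 is 1.86 Å long (0.40), N4-H4 is 1.02 Å long (0.90), C7-C1 is 1.75 Å long (0.84).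

How high is the climb to the transition state? The climb comes out as a 78.0 kcal/mol barrier in electronic energy above the minimum at the reactant end of the path at B3LYP-D3(BJ)/def2-SVP in the gas phase. Beside it stands an 81.3 kcal/mol barrier in electronic energy above the minimum at the reactant end of the path at ωB97M-V/def2-TZVP//B3LYP-D3(BJ)/def2-SVP in the gas phase.

How far have the bond changes come at the transition state? Judged by how far the bond changes have come at the transition state, 47% on average (under 40% early, over 60% late), the transition state is central; the per cent of the stretch says where it lies on the way, which is another measure.

Now H4 has our attention: on the left of the arrow it is bonded to N4, on the right to C7. We keep C1 in view as well. In the calculation, 67% into the stretch of the path in which the bonds change, the electronic energy at B3LYP-D3(BJ)/def2-SVP in the gas phase stands at 78.0 kcal/mol above the minimum at the reactant end of the path; C7-H4 is 1.62 Å long (bond order 0.22), N4-C1 is 1.58 Å long (0.76), N4-H4 is 1.15 Å long (0.59), C7-C1 is 2.28 Å long (0.33).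

The point at 67% of that stretch is not the path's end: its energy stands 93.4 kcal/mol above the minimum at the product end of the path. The calculation gives a reaction energy in electronic energy between the minima at the two ends of the path at B3LYP-D3(BJ)/def2-SVP in the gas phase that comes to -15.4 kcal/mol.

Do the four bonds change together or one after the other? Along the path C7-H4 lags behind N4-C1, and along the path N4-H4 lags behind N4-C1. Along the path N4-H4 and C7-H4 change together. The path has a single stage.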